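The acetyl member: `Cl[C:1]#[N+:6][O-:3].CC(=O)[C:5]1=[CH:7]CCCC1>>CC(=O)[C@@:5]12CCCC[C@@H:7]1[C:1](Cl)=[N:6][O:3]2`. The acetoxy member: `Cl[C:1]#[N+:6][O-:3].CC(=O)O[C:5]1=[CH:7]CCCC1>>CC(=O)O[C@:5]12CCCC[C@H:7]1[C:1](Cl)=[N:6][O:3]2`. Read from left to right, both reactions drawn here are of one class: each is a 1,3-dipolar cycloaddition of a nitrile oxide to an alkene.

Both reactions start from the same nitrile oxide, a chain of chlorine, C1, N6 and O3, with a triple bond C1-N6, a positive charge on N6 and a negative charge on O3. Both alkenes are built on a six-membered carbon ring whose one double bond joins C5 to C7; C7 carries a hydrogen, and C5 carries the substituent. Two bonds form in each reaction: C1-C7 and O3-C5. No bond breaks; C7-C5 drops to a single bond, and C1-N6 drops to a double bond. The one group that is changed stands on C5, an atom that gains a bond. In the acetyl member it is an acetyl group, joined to C5 through its carbonyl carbon; in the acetoxy member it is an acetoxy group, joined to C5 through its single-bonded oxygen. Each product is bicyclic: a new ring of five atoms, C1, N6, O3, C5 and C7, shares the bond C7-C5 with the six-membered carbon ring. In that new ring C1 keeps its chlorine and is double-bonded to N6, and O3 links N6 to C5, which still carries the acetyl or acetoxy group.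

Every barrier below is an electronic energy in the gas phase; two barriers that lie 1.0 kcal/mol or less apart count as too close to call; each structure is the one optimised at B3LYP-D3(BJ)/def2-SVP, whatever the level of its energy; a barrier means, for both members, the height above the separated molecules. For the acetyl member the barrier at B3LYP-D3(BJ)/def2-SVP is 2.6 kcal/mol, for the acetoxy member it is 3.5 kcal/mol; with 0.9 kcal/mol between the two, the barriers are too close to call. The acetyl member's barrier stands at 6.2 kcal/mol and the acetoxy member's at 7.5 kcal/mol at B3LYP-D3(BJ)/def2-TZVP; the gap is 1.3 kcal/mol, and the lower barrier is the acetyl member's. Between B3LYP-D3(BJ)/def2-SVP and B3LYP-D3(BJ)/def2-TZVP the two barriers move by +3.6 kcal/mol (the acetyl member) and +4.0 kcal/mol (the acetoxy member): the gap (the acetoxy member's barrier less the acetyl member's) goes from +0.9 kcal/mol to +1.3 kcal/mol and so moves by 0.4 kcal/mol. Across 847 counted pairs of 938 reactions in this class, a gap moves by 0.3 kcal/mol in the median where a barrier moves by 2.8 kcal/mol (sizes alone), and by 0.7 kcal/mol or less in eight pairs of ten; the order that is called at B3LYP-D3(BJ)/def2-SVP, in 475 pairs, stands at B3LYP-D3(BJ)/def2-TZVP in 404, is turned round in none and is too close to call in 71; this pair is among those counted. If a further pair of this class is in question, take the gap at B3LYP-D3(BJ)/def2-SVP as the estimate of the gap at B3LYP-D3(BJ)/def2-TZVP, usually to within 0.7 kcal/mol; against a gap's 0.3 kcal/mol, a barrier's own median move is 2.8 kcal/mol: twice as much or more; these numbers are on the change of level alone, not on how true either level is. Worked on this pair: a move of 0.4 kcal/mol, within the allowance of 0.7 kcal/mol; and an order that cannot be called at B3LYP-D3(BJ)/def2-SVP is called at B3LYP-D3(BJ)/def2-TZVP: the lower barrier is the acetyl member's.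

How often such an estimate holds was counted on some computed cases of the class; for further cases it may hold less often.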